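Exam question: how high is the barrier of the step `Clc1ccc([C:2]([C:3]2=[C:5]([CH3:8])CCC2)=[O:4])cc1>>Clc1ccc(/[C:2](=[C:3]2\CCC[C:5]2=[CH2:8])[OH:4])cc1`, and how far does that number differ from one level of theory to another?

The answer starts at the carbonyl group. Its carbon, C2, bears a para-chlorophenyl ring and the oxygen O4. C2 is also joined to C3, and C3 is doubly bonded to C5. Both of these alkene carbons belong to a five-membered ring of carbon atoms. C5 also carries a methyl group, whose carbon is C8, and H8 is one of the hydrogens on that carbon. The chain from O4 to H8 therefore runs through C2, C3, C5 and C8.

Comparing the two sides of the drawing, one bond forms, H8-O4, and one breaks, H8-C8. C8-C5 rises to a double bond, and so does C3-C2. C5-C3 drops to a single bond, and C2-O4 does the same. As drawn, from left to right, this step is a [1,5] sigmatropic shift of hydrogen from a methyl group, cis to the carbonyl group, to the oxygen of an enone or enal, giving a dienol.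

The saddle point and the minima on both sides were optimised at B3LYP-D3(BJ)/def2-SVP, and the two further levels are single points on those structures. Two questions are open. What barrier does each level give? How far do the single points stand from the geometry's own level?

What follows is electronic energy at B3LYP-D3(BJ)/def2-SVP in the gas phase, with each barrier counted from the reactant at its lowest located minimum, wherever nothing else is named. In the calculation, H8 passes from C8 to O4 over a barrier that comes to 28.2 kcal/mol above the reactant at its lowest located minimum, in electronic energy at B3LYP-D3(BJ)/def2-SVP in the gas phase. The first single point on those structures gives a barrier that comes to 31.7 kcal/mol above the reactant at its lowest located minimum, in electronic energy at M06-2X/6-311+G(d,p)//B3LYP-D3(BJ)/def2-SVP in the gas phase. The second single point gives a barrier that comes to 30.9 kcal/mol above the reactant at its lowest located minimum, in electronic energy at ωB97X-D/def2-SVP//B3LYP-D3(BJ)/def2-SVP in the gas phase.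

Now the reaction energies, in the same order of levels. For the way from the enone to the dienol, the calculation finds a reaction energy of 12.4 kcal/mol between the reactant and the product, each at its lowest located minimum, in electronic energy at B3LYP-D3(BJ)/def2-SVP in the gas phase. The first single point yields a reaction energy of 11.4 kcal/mol between the reactant and the product, each at its lowest located minimum, in electronic energy at M06-2X/6-311+G(d,p)//B3LYP-D3(BJ)/def2-SVP in the gas phase. The second yields a reaction energy of 13.9 kcal/mol between the reactant and the product, each at its lowest located minimum, in electronic energy at ωB97X-D/def2-SVP//B3LYP-D3(BJ)/def2-SVP in the gas phase.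

That leaves the distance of each single point from the geometry's own barrier. With B3LYP-D3(BJ)/def2-SVP as the reference, M06-2X/6-311+G(d,p)//B3LYP-D3(BJ)/def2-SVP gives a barrier, counted from the reactant at its lowest located minimum, that is 3.5 kcal/mol higher, in electronic energy in the gas phase. Turning to the second single point, with B3LYP-D3(BJ)/def2-SVP as the reference, ωB97X-D/def2-SVP//B3LYP-D3(BJ)/def2-SVP gives a barrier, counted from the reactant at its lowest located minimum, that is 2.7 kcal/mol higher, in electronic energy in the gas phase.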